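Bonds to make and break in `c1cc([C:5]2=[CH:1][CH2:7]O[CH2:6]2)ccn1>>c1cc(-[c:5]2[cH:1][cH:7]o[cH:6]2)ccn1.[H][H]`: H6-H7 forms, while H6-C6 and C7-H7 break. As drawn, from left to right, this step is a loss of dihydrogen from a five-membered ring (a 1,4-elimination across the ring).

The reactant is a dihydrofuran carrying a pyridine ring. Its five-membered ring runs from C5 to C1, on to C7, through the ring oxygen to C6, and back to C5. The one double bond in this ring is C5-C1. C5 bears no hydrogen: it holds the pyridine ring, attached through the pyridine carbon opposite the nitrogen. C1 is the other alkene carbon and bears one hydrogen. C7 and C6 are the two methylene carbons. Each is bonded to the ring oxygen on one side and to an alkene carbon on the other, C7 to C1 and C6 to C5. H7 is one of the two hydrogens on C7, and H6 is one of the two on C6. The two hydrogens that leave therefore sit on the two carbons flanking the oxygen. Both carbon-oxygen bonds of the ring stay in place, and the pyridine ring has no bond that changes as drawn.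

In the ring of the product, C6-C5 rises to a double bond, C1-C7 rises to a double bond, and C5-C1 drops to a single bond. The products are dihydrogen and a furan, in which C6 and C7 now bear one hydrogen each and C5 keeps the pyridine ring.

On geometries from B3LYP-D3(BJ)/def2-SVP throughout: electronic energies in the gas phase, with barriers from the reactant at its lowest located minimum. This step's barrier is 51.2 kcal/mol at B3LYP-D3(BJ)/def2-SVP and 52.8 kcal/mol at B3LYP-D3(BJ)/def2-TZVP: it moves by +1.6 kcal/mol. Among the 149 steps of its class computed alike the median move is +0.9 kcal/mol; between +0.3 kcal/mol and +1.7 kcal/mol lie eight of ten: this step lies inside that span. A next step of this class computed alike: its barrier at B3LYP-D3(BJ)/def2-SVP plus the class's median, give or take 0.8 kcal/mol, is what to expect at B3LYP-D3(BJ)/def2-TZVP: it held in eight of ten or more of these steps. This step's own sum, 52.1 kcal/mol, misses its barrier at B3LYP-D3(BJ)/def2-TZVP by 0.7 kcal/mol: within the allowance.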